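`[H]/N=[CH:5]\[CH:6](O)[CH2:8][C:2](=O)O`

Four atoms, C2, C5, C6 and C8, make up the ring of reacting atoms at the saddle point of this step, and every bond that changes lies in that ring. The step as drawn is `[H]/N=[CH:5]\[CH:6](O)[CH2:8][C:2](=O)O>>O[CH:6]=[CH2:8].[H]/N=[CH:5]\[C:2](=O)O`.

What must happen to the bonds? Read the reactant along its chain. C5 carries a double bond to nitrogen and is joined to C6. C6 bears a hydroxyl group and is joined to C8, a methylene carbon, and C8 is joined to C2, the carbon of the acid group. In the products, C2 is bonded to C5, and the chain has split into two molecules. So the new bond C2-C5 forms, C6-C5 breaks, C8-C2 breaks, and C6-C8 rises to a double bond.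

Where do the structures behind the energies come from? The saddle point and the minima on both sides were optimised at B3LYP-D3(BJ)/def2-SVP, and each other level in this text is a single point on those geometries.

How high is the saddle point at the level of its own geometry? Barriers are counted from the minimum at the reactant end of the path; unless something else is named they are given in electronic energy, in the gas phase, at B3LYP-D3(BJ)/def2-SVP. On that footing the step has an 83.8 kcal/mol barrier in electronic energy above the minimum at the reactant end of the path at B3LYP-D3(BJ)/def2-SVP in the gas phase. What separates the two ends of the path? The step comes with a reaction energy of 16.9 kcal/mol in electronic energy between the minima at the two ends of the path at B3LYP-D3(BJ)/def2-SVP in the gas phase.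

What becomes of these numbers once the dispersion term is taken off? The basis set stays, and the geometries stay. Here the step has an 84.3 kcal/mol barrier in electronic energy above the minimum at the reactant end of the path at B3LYP/def2-SVP//B3LYP-D3(BJ)/def2-SVP in the gas phase. The same single points give a reaction energy of 14.7 kcal/mol in electronic energy between the minima at the two ends of the path at B3LYP/def2-SVP//B3LYP-D3(BJ)/def2-SVP in the gas phase. At B3LYP-D3(BJ)/def2-SVP, in electronic energy, the D3(BJ) dispersion term moves the barrier, counted from the minimum at the reactant end of the path, by 0.5 kcal/mol, which counts as about the same.

What of another functional and another basis set at once? Again a single point on the same geometries comes next. The step then has an 89.2 kcal/mol barrier in electronic energy above the minimum at the reactant end of the path at ωB97M-V/def2-TZVP//B3LYP-D3(BJ)/def2-SVP in the gas phase. The reaction comes out with a reaction energy of 20.2 kcal/mol in electronic energy between the minima at the two ends of the path at ωB97M-V/def2-TZVP//B3LYP-D3(BJ)/def2-SVP in the gas phase. And the shift against the level of the geometries? Going from B3LYP-D3(BJ)/def2-SVP to ωB97M-V/def2-TZVP//B3LYP-D3(BJ)/def2-SVP, in electronic energy in the gas phase, raises the barrier, counted from the minimum at the reactant end of the path, by 5.4 kcal/mol.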